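The bonds that have to be made and broken are read from the labels of `CCC(=O)c1cccc(-[n:5]2[n:3][c:4](C)[o:7][c:6]2=O)c1>>CCC(=O)c1cccc([N-:5][N+:3]#[C:4]C)c1.O=[C:6]=[O:7]`: C4-O7 and N5-C6 break, and no bond is made between atoms that were unconnected in the reactant. As drawn, from left to right, this step is a loss of carbon dioxide from a 1,3,4-oxadiazol-2(3H)-one to a nitrile imine. The reactant is a neutral ketone: a benzene ring bears a propanoyl group and, in the meta position, a five-membered heterocycle attached through one of its nitrogen atoms. That heterocycle contains two adjacent nitrogen atoms, one oxygen atom and two carbon atoms. Starting from the atom that bears the benzene ring, N5 is bonded to N3, N3 is double-bonded to C4, C4 is bonded to O7, O7 is bonded to C6, and C6 is bonded to N5. C4 carries a methyl group, C6 carries a carbonyl oxygen, and N3 has no substituent. The product side has two molecules. The first is the nitrile imine, an open chain of C4, N3 and N5 with the methyl group on C4 and the substituted benzene ring on N5. In this chain, C4-N3 is drawn as a triple bond, N3 has a formal positive charge, and N5 has a formal negative charge. The second molecule is carbon dioxide, in which C6 is bonded to O7 and to the oxygen that was the carbonyl oxygen of the ring. C6-O7 rises to a double bond. A reaction energy is the difference between the separate, relaxed molecules of the two sides; the comparison is of electronic energies in the gas phase; the two levels differ in how the energy is computed, not in the structures: the geometries are those of B3LYP-D3(BJ)/def2-SVP. The reaction energy of this step is 44.0 kcal/mol at B3LYP-D3(BJ)/def2-SVP, 37.0 kcal/mol at B3LYP-D3(BJ)/def2-TZVP; the shift is -7.0 kcal/mol. In this class, with 111 steps counted, the same change of level shifts the reaction energy by -7.5 kcal/mol in the median, by -7.9 kcal/mol to -6.9 kcal/mol in eight of ten; among those counted, this step lies inside that span. On a further step of the class, the estimate of the reaction energy at B3LYP-D3(BJ)/def2-TZVP is the value at B3LYP-D3(BJ)/def2-SVP less 7.5 kcal/mol, with a margin of 0.6 kcal/mol (how far that span reaches from its median); it is the shift's spread that the margin measures: how near either level comes to the true value is another matter. On this step: 44.0 kcal/mol less 7.5 kcal/mol gives 36.5 kcal/mol; the calculation at B3LYP-D3(BJ)/def2-TZVP has 37.0 kcal/mol; the difference, 0.5 kcal/mol, is inside the margin.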